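Before any energy is quoted, what do the drawn structures say? In `CN/[CH:5]=[NH+:8]\[CH2-:4]` the carbon C4 is a methylene end with a formal negative charge, bonded to N8, which bears the formal positive charge and one hydrogen. N8 is drawn with a double bond to C5, and C5 carries one hydrogen and a methylamino group. The other molecule, `[CH4:1]`, is methane, with nothing on C1 but hydrogen atoms.

What has to change to reach `CN[CH2:5][NH:8][CH2:4][CH3:1]`? C4-C1 forms, C5-H1 forms, and C1-H1 breaks. C5-N8 drops to a single bond, and both formal charges are gone in the product as drawn. Methane is thus split across the two carbon ends of the C4, N8, C5 unit, the methyl group going to C4 and H1 to C5.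

How high is the saddle point for this? A barrier means nothing until its conventions are fixed: what follows is electronic energy at B3LYP-D3(BJ)/def2-SVP in the gas phase wherever nothing else is named, with each barrier counted from the separated molecules. The geometries were optimised at B3LYP-D3(BJ)/def2-SVP, and the further levels are single points on them. What does each level give for the same climb? Taken level by level, with the saddle point and the minima on both sides kept as optimised at B3LYP-D3(BJ)/def2-SVP, the barrier in electronic energy above the separated molecules in the gas phase comes to 34.3 kcal/mol at B3LYP-D3(BJ)/def2-SVP, 38.0 kcal/mol at M06-2X/def2-TZVP and 36.6 kcal/mol at ωB97M-V/def2-TZVP.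

How large is the distance of each single-point level from the geometry's own level, and in which direction? For the first of them, in electronic energy in the gas phase, the change from B3LYP-D3(BJ)/def2-SVP to M06-2X/def2-TZVP//B3LYP-D3(BJ)/def2-SVP raises the barrier, counted from the separated molecules, by 3.7 kcal/mol. For the second, in electronic energy in the gas phase, the change from B3LYP-D3(BJ)/def2-SVP to ωB97M-V/def2-TZVP//B3LYP-D3(BJ)/def2-SVP raises the barrier, counted from the separated molecules, by 2.3 kcal/mol.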